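A: The forecaster thought at once of a ring expansion, in which a nitrogen of the same molecule would open the three-membered ring.

B: Before its reasoning, what do the drawn structures show?

A: The reactant is `C=[C:6]1O[CH:2]1/[C:8](C)=[N:1]/N`. C6, the oxygen and C2 make a three-membered ring. C6 carries an exocyclic methylene group, and C2 carries C8. C8 holds a methyl group and a double bond to N1, and N1 holds an amino group. The product is `C=[C:6]1O[CH:2]=[C:8](C)[N:1]1N`, a five-membered ring of C6, the oxygen, C2, C8 and N1.

B: Which bonds change between the two drawings?

A: C6-C2 breaks and N1-C6 forms. N1-C8 drops to a single bond, and C8-C2 rises to a double bond. The reacting atoms C6, C2, C8 and N1 form a ring of four atoms at the transition state.

B: How did the forecaster argue toward a barrier? Did it count on help from the groups around the ring?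

A: The forecaster reasoned that donation from the ring oxygen would stabilise positive character growing on C6. It reasoned that the hydrazone unit would take up the electrons left at C2. It thought that the amino group would make N1 a better nucleophile. The forecaster expected one bond to break and one to form in a single motion, and it expected N1 to have to swing round to reach C6. The forecaster concluded that the barrier should be below that of an unassisted cleavage of a ring carbon-carbon bond.

B: And the look of the transition state?

A: The forecaster expected the breaking bond to be stretched past a normal single bond but not cut. It reasoned that the forming contact would be longer than the breaking one, since the new bond would be only partly made. The forecaster expected a strongly energy-releasing step that would be tempered by the need to reorganise bonds. It judged that the transition state should be central.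

B: Now the calculation. What is the geometry at the saddle point?

A: The saddle point shows lengths of 1.79 Å for C6-C2 and 2.04 Å for N1-C6 at the transition state.

B: Lengths alone say nothing of how much bonding is there. What about bond orders?

A: A word on their meaning: bond orders are Wiberg bond orders in the IAO basis and charges are IAO charges, at B3LYP-D3(BJ)/def2-SVP on the data set's geometries. The calculation gives a C6-C2 bond order of 0.50 at the transition state and an N1-C6 bond order of 0.38. The other two bonds of the four-atom ring show an N1-C8 bond order of 1.49 and a C8-C2 bond order of 1.29. On how far each has come: C6-C2 has made 50% of its change in bond order, and N1-C6 has made 33% of its change in bond order. On average the two forming and breaking bonds stand at 42% of their change in bond order.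

B: The forecaster spoke of charge on C6. Where does the charge sit?

A: The calculation puts 0.26 e on C6, -0.16 e on N1 and -0.06 e on C2.

B: How high is the barrier?

A: The convention comes ahead of any energy: unless something else is named, an energy here is an electronic energy at B3LYP-D3/TZVP in the gas phase, and a barrier is counted from the reactant as the data set optimised it on its own. The energies are the RGD1 data set's own, at B3LYP-D3/TZVP; the set assigned the saddle point to this reaction with a trained classifier and reports no path followed from it at a DFT level; bond orders and charges are ours, at B3LYP-D3(BJ)/def2-SVP on the data set's geometries. The data set lists this step in the opposite direction: the side told here as the reactant is the one that it lists as the product, and the barrier told here is counted from the data set's own energies of the saddle point and of that side. The calculation gives a 53.7 kcal/mol barrier in electronic energy at B3LYP-D3/TZVP in the gas phase (above the reactant as the data set optimised it on its own).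

B: And the two sides against each other?

A: For the step as a whole the calculation gives a reaction energy of -19.7 kcal/mol in electronic energy at B3LYP-D3/TZVP in the gas phase (between the molecules of the two sides, each as the data set optimised it on its own). For the back reaction the calculation gives a reverse barrier in electronic energy at B3LYP-D3/TZVP in the gas phase (above the product as the data set optimised it on its own) that comes to 73.4 kcal/mol.

B: Then item by item, please.

A: On the barrier: the blind forecast of 27.0 kcal/mol for the barrier in electronic energy at B3LYP-D3/TZVP in the gas phase (above the reactant as the data set optimised it on its own) was 26.7 kcal/mol too low. On the position of the transition state: the blind forecast that the transition state would be central holds: the transition state is central. On the breaking bond: the blind forecast of 2.05 Å for C6-C2 at the transition state was 0.26 Å too long. On the forming bond: the forecast of 2.25 Å for N1-C6 was 0.21 Å too long.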